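I start with the drawing. The step as drawn is `C[N:2]1[C:7](=[O:4])[C:9](=[O:10])[CH:6]=[C:8]1c1cccc(C(F)(F)F)c1>>C/[N:2]=[C:8](\c1cccc(C(F)(F)F)c1)[CH:6]=[C:9]=[O:10].[C-:7]#[O+:4]`. The reactant has a five-membered ring. N2 carries a methyl group. C7 bears O4 as a carbonyl and is bonded to N2 and C9. C9 bears O10 as a second carbonyl, so the two carbonyl carbons are neighbours. C8 carries a phenyl ring with a trifluoromethyl group. C6 has one hydrogen and a double bond to C8.

Two bonds must break: N2-C7 and C7-C9. So C7 leaves the ring with O4, as carbon monoxide. The step drawn here, read from left to right, is a loss of carbon monoxide from a pyrrole-2,3-dione to an imidoylketene. I commit to the rest of the bookkeeping. N2-C8 rises to a double bond. C6-C8 drops to a single bond. C9-C6 rises to a double bond.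

Before any number, I set out the forecaster's reasoning. The forecaster pictured both ring bonds breaking in one motion. The forecaster reasoned that the nitrogen lone pair would push into the forming imine bond, and that the C6-C8 double bond would slide its electrons toward C9. It judged the electron shift to be well supported on both sides. The forecaster thought that a very strong triple bond in carbon monoxide and two new pi bonds would replace the two broken ring bonds. It also reasoned that the product ketene would be a high-energy group, and that the step should be uphill in electronic energy.

Now I need numbers. What follows is electronic energy at ωB97M-V/def2-TZVP on geometries from B3LYP-D3(BJ)/def2-SVP in the gas phase wherever nothing else is named, with each barrier counted from the minimum at the reactant end of the path. The saddle point stands at a barrier of 43.0 kcal/mol in electronic energy above the minimum at the reactant end of the path at ωB97M-V/def2-TZVP//B3LYP-D3(BJ)/def2-SVP in the gas phase. The blind forecast of 33.0 kcal/mol for the barrier in electronic energy above the minimum at the reactant end of the path at ωB97M-V/def2-TZVP//B3LYP-D3(BJ)/def2-SVP in the gas phase was 10.0 kcal/mol too low.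

That is one barrier, and I have other kinds to go through. Zero-point energy comes next, and I write down a barrier of 39.4 kcal/mol in electronic energy with zero-point energy above the minimum at the reactant end of the path at ωB97M-V/def2-TZVP//B3LYP-D3(BJ)/def2-SVP in the gas phase. Enthalpy is the next kind, with a barrier of 40.2 kcal/mol in enthalpy above the minimum at the reactant end of the path at ωB97M-V/def2-TZVP//B3LYP-D3(BJ)/def2-SVP in the gas phase. For free energy I take a barrier of 38.6 kcal/mol in free energy (harmonic, 1 atm) above the minimum at the reactant end of the path at ωB97M-V/def2-TZVP//B3LYP-D3(BJ)/def2-SVP in the gas phase. The treatment of the low modes brings me to a barrier of 38.8 kcal/mol in free energy (low modes after Grimme, 1 atm) above the minimum at the reactant end of the path at ωB97M-V/def2-TZVP//B3LYP-D3(BJ)/def2-SVP in the gas phase.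

One definition now. A dissolved species' standard state is the fixed reference concentration to which its free energy is referred. On that footing I note a barrier of 38.6 kcal/mol in free energy (harmonic, 1 M) above the minimum at the reactant end of the path at ωB97M-V/def2-TZVP//B3LYP-D3(BJ)/def2-SVP in the gas phase. With the low modes treated too, I note a barrier of 38.8 kcal/mol in free energy (low modes after Grimme, 1 M) above the minimum at the reactant end of the path at ωB97M-V/def2-TZVP//B3LYP-D3(BJ)/def2-SVP in the gas phase.

Now I keep the structures and change the method. On the geometries optimised at B3LYP-D3(BJ)/def2-SVP, the saddle point's and those of the minima on both sides, the barrier in electronic energy above the minimum at the reactant end of the path in the gas phase comes to 45.0 kcal/mol at B3LYP-D3(BJ)/def2-SVP, 52.5 kcal/mol at PBE0-D3(BJ)/def2-SVP, 46.2 kcal/mol at ωB97X-D/6-311+G(d,p), 46.0 kcal/mol at ωB97X-D/def2-TZVP and 43.0 kcal/mol at ωB97M-V/def2-TZVP. I take the shifts one at a time. Set against B3LYP-D3(BJ)/def2-SVP, PBE0-D3(BJ)/def2-SVP//B3LYP-D3(BJ)/def2-SVP raises the barrier, counted from the minimum at the reactant end of the path, by 7.6 kcal/mol, both in electronic energy in the gas phase. Next, set against B3LYP-D3(BJ)/def2-SVP, ωB97X-D/6-311+G(d,p)//B3LYP-D3(BJ)/def2-SVP raises the barrier, counted from the minimum at the reactant end of the path, by 1.3 kcal/mol, both in electronic energy in the gas phase. Last, set against B3LYP-D3(BJ)/def2-SVP, ωB97X-D/def2-TZVP//B3LYP-D3(BJ)/def2-SVP raises the barrier, counted from the minimum at the reactant end of the path, by 1.1 kcal/mol, both in electronic energy in the gas phase.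

I turn to where the step leads. The path ends with a reaction energy of 37.5 kcal/mol in electronic energy between the minima at the two ends of the path at B3LYP-D3(BJ)/def2-SVP in the gas phase. The step carries a reaction energy of 28.4 kcal/mol in electronic energy between the minima at the two ends of the path at ωB97M-V/def2-TZVP//B3LYP-D3(BJ)/def2-SVP in the gas phase. The blind forecast of 8.0 kcal/mol for the reaction energy in electronic energy between the minima at the two ends of the path at ωB97M-V/def2-TZVP//B3LYP-D3(BJ)/def2-SVP in the gas phase was 20.4 kcal/mol too low.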